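Let us put two lines on the whiteboard and take our time with them. The upper line is `N[c:13]1nc(O)[nH:6][cH:2]1>>N[C@H:13]1N=C(O)[NH+:6]=[C-:2]1`, and the lower line is `C/[CH:8]=[CH:10]\[C:7](=[O:5])[NH:3]N>>C[C@H:8]([CH:10]=[C:7]=[O:5])[NH:3]N`. We call the upper one the first reaction and the lower one the second reaction, and we begin at the top.

What goes in is `N[c:13]1nc(O)[nH:6][cH:2]1`. We see a five-membered ring of three carbons and two nitrogens, an imidazole. One ring carbon, C13, carries an amino group. The ring carbon between the two nitrogens carries a hydroxyl group. N6 is the ring nitrogen with a hydrogen on it, and its neighbour C2 is the one ring carbon with a hydrogen of its own, H2. C2 and C13 are direct neighbours in the ring. Now the change. H2 leaves C2 and lands on the carbon next door: C2-H2 breaks and C13-H2 forms. One bond breaks, one bond forms, and the atom on the move is a hydrogen going from carbon to carbon. What comes out is `N[C@H:13]1N=C(O)[NH+:6]=[C-:2]1`. There C13 has four single bonds, to the amino group, to the former H2, to a ring nitrogen and to C2, and it is a stereocentre. C13-C2 drops to a single bond. C2-N6 gains double-bond character. In the drawing C2 carries a formal negative charge and N6 a formal positive one, where the starting ring had none. The ring stays closed, and the amino and hydroxyl groups sit where they sat. At the saddle point C2, H2 and C13 form a ring of three, with N6 standing outside it.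

The level is ωB97M-V/def2-TZVP on geometries from B3LYP-D3(BJ)/def2-SVP in the gas phase throughout; each barrier is counted from the minimum at the reactant end of the path. Zero-point and thermal terms come from a frequency calculation at B3LYP-D3(BJ)/def2-SVP, at 298.15 K. The first reaction's barrier in kcal/mol: electronic energy 57.5; with zero-point energy 55.3; enthalpy 54.9; free energy (harmonic, 1 atm) 55.5; free energy (low modes after Grimme, 1 M) 55.5.

Down to the lower line. What goes in is `C/[CH:8]=[CH:10]\[C:7](=[O:5])[NH:3]N`, an open chain. C8 carries a methyl group and shares a double bond with C10. C10 is joined to the carbonyl carbon C7, whose oxygen is O5. C7 is also joined to N3, and N3 bears one hydrogen and a terminal amino group, which gives us the hydrazide of a butenoic acid. The methyl group and the carbonyl group are drawn on the same side of the double bond. Now the change. N3-C7 breaks and N3-C8 forms. Again one bond breaks and one forms, and here the traveller is a nitrogen with its hydrogen and its amino group in tow. C10-C8 drops to a single bond. C7-C10 rises to a double bond. O5 is drawn doubly bonded to C7 on both sides of the arrow. In `C[C@H:8]([CH:10]=[C:7]=[O:5])[NH:3]N` we find C10, C7 and O5 lined up as a ketene, two double bonds sharing the middle carbon. C8 is a stereocentre there, holding the methyl group, a hydrogen, C10 and N3. Every hydrogen keeps its partner. At the saddle point N3, C7, C10 and C8 form a ring of four, with O5 standing outside it.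

For the second reaction, in kcal/mol: 57.2 in electronic energy, 55.7 with zero-point energy, 55.1 as an enthalpy, 56.5 as a free energy (harmonic, 1 atm), 56.3 as a free energy (low modes after Grimme, 1 M). A move of the standard state from 1 atm to 1 M changes neither free-energy barrier: one species goes in and one saddle point comes out in each reaction. What is left of the last step once the standard state is set aside, 0.0 in the first reaction and -0.2 kcal/mol in the second, is the low modes' treatment after Grimme.

Now we step back and look at both lines at once. In each, a single molecule turns into an isomer of itself. In each, a group slides along a carbon skeleton, the carbon receiving it turns into a stereocentre, and the multiple bonding nearby rearranges. The differences are many. One molecule is a ring, the other a chain. One shift goes to the adjacent carbon through a ring of three, the other skips across a carbon through a ring of four. One product is drawn with two formal charges, the other is a neutral ketene. Reading the travelling atoms off the two drawings, in the first reaction a hydrogen is among the atoms whose bonds form or break, in the second reaction none is; both start from one molecule and end as one.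

With the hydrogen shift set beside the nitrogen shift, in electronic energy and in free energy (low modes after Grimme, 1 M) alike the two barriers lie within 1.0 kcal/mol of each other. For the hop of H2 from C2 to C13, placed among its kin, -2.2 kcal/mol is the first reaction's zero-point step; the 830 reactions from one molecule, where a hydrogen goes from carbon to carbon, have a median of -3.7, with the first tenth at -5.2 and the last at -2.7 kcal/mol: it lies above the last. The walk of N3 from C7 to C8 has kin of its own, and in the calculation -1.5 kcal/mol is the second reaction's zero-point step; the 2,894 reactions from one molecule with no hydrogen among the atoms whose bonds form or break, whose changing bonds close a ring of four, have a median of -1.9, with the first tenth at -3.3 and the last at -0.8 kcal/mol: it lies between the two tenths. Hydrogen shift next to hydrazino shift, adding zero-point energy moves the first reaction's barrier by -2.2 and the second reaction's by -1.5 kcal/mol: the first reaction's step is the lower by 0.7 kcal/mol. Counting the bonds to hydrogen off the drawings gives five in the imidazole and eight in the hydrazide, and the first reaction has five modes above 2,500 cm-1 in the reactant and four at the saddle point; the second has eight and eight; in both the first count equals the number of bonds to hydrogen atoms. C2-H2 breaks on the way out of the imidazole, and the modes above 2,500 cm-1 move the first reaction's barrier by -4.8 and the second's by -0.3 kcal/mol: the first reaction's part is the lower by 4.5 kcal/mol; all other modes together move the first's by +2.6 and the second's by -1.2 kcal/mol. Across pairs built like ours, the zero-point step is the lower where a hydrogen is among the atoms whose bonds form or break, as in 79 of 100 pairs of this kind. The modes above 2,500 cm-1 are the stretches of the bonds to hydrogen; in the first reaction the hydrogen whose bond breaks has no such stretch at the saddle point, and that stretch's zero-point energy comes off the barrier.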